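`CC(C)(C)[C:4]1=[CH:11][C@@H:5]2[O:8][C:9](=O)[C@@:1]1(C(F)(F)F)[CH:3]=[CH:10]2`

C1-C9 and C5-O8 are the two bonds that have to break in `CC(C)(C)[C:4]1=[CH:11][C@@H:5]2[O:8][C:9](=O)[C@@:1]1(C(F)(F)F)[CH:3]=[CH:10]2>>O=[C:9]=[O:8].CC(C)(C)[c:4]1[c:1](C(F)(F)F)[cH:3][cH:10][cH:5][cH:11]1`. The step drawn here, read from left to right, is a retro-Diels-Alder loss of carbon dioxide from the bicyclic adduct of a 2-pyrone and an alkyne. The reactant is a bicyclic lactone with C1 and C5 as its bridgeheads. Three bridges of two atoms each join them: C4 and C11, linked by a double bond; C3 and C10, also linked by a double bond; and C9 and O8, the ester link, with C9 attached to C1 and O8 attached to C5. Each of the three rings of the bicycle has six members. C1 carries a trifluoromethyl group, C4 a tert-butyl group, and C5, C3, C10 and C11 one hydrogen each, while C9 bears the carbonyl oxygen. On the product side stand two separate molecules. One is carbon dioxide, in which O8-C9 has risen to a double bond, giving C9 two double bonds to oxygen. The other is a substituted benzene whose ring runs through C1, C3, C10, C5, C11 and C4. No bond between atoms that were unconnected in the reactant is new on the product side. C1-C3, C1-C4, C10-C5 and C5-C11, drawn single in the reactant, are ring bonds of the benzene, as are C3-C10 and C4-C11, drawn double in the reactant. C1 and C5 each have four neighbours in the reactant and three in the benzene. Electronic energies in the gas phase are used throughout; each reaction energy is taken between the separate, relaxed molecules of the two sides; the geometries come from B3LYP-D3(BJ)/def2-SVP and stay the same at both levels. The reaction energy of this step is -44.9 kcal/mol at M06-2X/def2-TZVP, -42.3 kcal/mol at ωB97M-V/def2-TZVP, a shift of +2.6 kcal/mol. In this class, with 367 steps counted, the shift has its median at +2.7 kcal/mol; +2.4 kcal/mol to +3.2 kcal/mol holds eight of ten; this step, one of those counted, lies inside that span. Given a further step of the class, the estimate of the reaction energy at ωB97M-V/def2-TZVP is the value at M06-2X/def2-TZVP plus 2.7 kcal/mol, usually to within 0.5 kcal/mol, that span's farthest reach from its median; the margin tells how well the one level can stand in for the other in this class, not how accurate either is. For this step the rule yields -44.9 kcal/mol plus 2.7 kcal/mol, that is -42.2 kcal/mol; the value computed at ωB97M-V/def2-TZVP is -42.3 kcal/mol, a gap of 0.1 kcal/mol, inside the margin.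

How often such an estimate holds was counted on some computed cases of the class; for further cases it may hold less often.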